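To the forecaster, the first thing in sight was a nitrogen with three carbon substituents facing a carbon that carries bromine. With labels on the reacting atoms, the step is `C[N:2](C)Cc1ccco1.CC(=O)[CH2:9][Br:4]>>CC(=O)[CH2:9][N+:2](C)(C)Cc1ccco1.[Br-:4]`.

The step drawn here, read from left to right, is a Menshutkin reaction (an amine with an alkyl halide).

Partner A is `C[N:2](C)Cc1ccco1`, which bears N2, and partner B is `CC(=O)[CH2:9][Br:4]`, which bears Br4 and C9. N2 carries two methyl groups and a methylene group joined to a furan ring. C9 is the methylene carbon between the carbonyl carbon and Br4. In this step N2-C9 forms and C9-Br4 breaks. The products are a cation with four carbon substituents on N2 and a bromide anion.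

What would a reader of these structures guess? The forecaster reasoned that the furan ring would stay out of conjugation with the nitrogen lone pair, and that N2 would remain a good nucleophile. It reasoned that the carbonyl beside C9 should ease the substitution by spreading charge at the transition state. Bromide should leave readily. Neutral partners should end up as a pair of ions, and the forecaster argued that this separation of charge would cost energy along the path. The forecaster concluded that the carbonyl would pull the barrier toward the lower end of what a plain alkyl bromide would need. It guessed one figure for that barrier.

The forecaster pictured C9-Br4 stretched beyond its normal length at the transition state and N2-C9 still long. It guessed one length for each bond. The forecaster concluded that substitution at a carbon flanked by a carbonyl would give a symmetric and central transition state.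

How high is the climb? Unless something else is named, an energy here is a free energy (harmonic, 1 M) at ωB97M-V/def2-TZVP on geometries from B3LYP-D3(BJ)/ma-def2-SVP (with p functions on hydrogen) in a conductor-like polarizable continuum model of acetonitrile, and a barrier is counted from the complex of the two partners; the geometries were optimised in that medium too. Keeping the structures of the saddle point and of the minima on both sides as B3LYP-D3(BJ)/ma-def2-SVP (with p functions on hydrogen) gave them, the barrier in free energy (harmonic, 1 M) above the complex of the two partners in a conductor-like polarizable continuum model of acetonitrile is 10.1 kcal/mol at B3LYP-D3(BJ)/ma-def2-SVP (with p functions on hydrogen), 10.3 kcal/mol at B3LYP-D3(BJ)/def2-TZVP, 15.1 kcal/mol at M06-2X/def2-TZVP, 16.1 kcal/mol at ωB97X-D/def2-TZVP and 15.6 kcal/mol at ωB97M-V/def2-TZVP. The blind forecast of 17.0 kcal/mol for the barrier in free energy (harmonic, 1 M) above the complex of the two partners at ωB97M-V/def2-TZVP//B3LYP-D3(BJ)/ma-def2-SVP (with p functions on hydrogen) in a conductor-like polarizable continuum model of acetonitrile was 1.4 kcal/mol too high, which counts as a hit.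

What does the whole path look like? The path runs in one stage. Between its two ends the calculation places a reaction energy in free energy (harmonic, 1 M) between the minima at the two ends of the path at ωB97M-V/def2-TZVP//B3LYP-D3(BJ)/ma-def2-SVP (with p functions on hydrogen) in a conductor-like polarizable continuum model of acetonitrile that comes to -20.5 kcal/mol. The saddle point on this path has a single imaginary frequency of 400i cm-1. Of the stretching of the two forming and breaking bonds in the imaginary mode, N2-C9 makes up 56%, and of the stretching of the two forming and breaking bonds in the imaginary mode, C9-Br4 makes up 44%.

How long is the bond that forms? The optimised structures set an N2-C9 distance of 1.50 Å at the product end of the path beside an N2-C9 distance of 2.25 Å at the transition state. The forecast of 2.10 Å for N2-C9 was 0.15 Å too short, which counts as a hit.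

And the bond that breaks? Here the computed geometries have a C9-Br4 distance of 1.99 Å at the reactant end of the path and a C9-Br4 distance of 2.39 Å at the transition state. The forecast of 2.42 Å for C9-Br4 was 0.03 Å too long, which counts as a hit.

What does each partner pay to reach the saddle point? The electronic distortion energy of partner A at B3LYP-D3(BJ)/ma-def2-SVP (with p functions on hydrogen) in a conductor-like polarizable continuum model of acetonitrile, 0.7 kcal/mol, is smaller than that of partner B, 17.6 kcal/mol. Set against these two costs stands an electronic interaction energy of -16.9 kcal/mol between the two distorted partners at the transition state at B3LYP-D3(BJ)/ma-def2-SVP (with p functions on hydrogen) in a conductor-like polarizable continuum model of acetonitrile.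

Where does the charge go? The charges are IAO charges and the bond orders are of Wiberg's kind, in the IAO basis, at B3LYP-D3(BJ)/ma-def2-SVP (with p functions on hydrogen). The nitrogen starts with a charge of -0.22 e on N2 at the reactant end of the path and comes to a charge of -0.12 e on N2 at the transition state. The bromine starts with a charge of -0.11 e on Br4 at the reactant end of the path and comes to a charge of -0.49 e on Br4 at the transition state. Partner A has given up 0.31 e of charge at the transition state, and partner B has taken up 0.31 e of charge at the transition state.

The last question is how far the bonds have come at the saddle point. The computed structure carries N2-C9 with a bond order of 0.30 at the transition state and C9-Br4 with a bond order of 0.52. N2-C9 stands at 30% of its change in bond order, and C9-Br4 stands at 46% of its change in bond order. On average the two forming and breaking bonds stand at 38% of their change in bond order. The blind forecast that the transition state would be central does not hold: the saddle point is early.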